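`C=C/[CH:6]=[N+:2](/C)[CH2-:3].CC[C:1]#[CH:9]>>C=C[C@H:6]1[N:2](C)[CH2:3][C:1](CC)=[CH:9]1`

`C/[N+:2]([CH2-:3])=[CH:6]/[C:8](C)=O.CC[C:1]#[CH:9]>>CC[C:1]1=[CH:9][C@@H:6]([C:8](C)=O)[N:2](C)[CH2:3]1`

The two reactions drawn here belong to one class: read from left to right, each is a 1,3-dipolar cycloaddition of an azomethine ylide to an alkyne.

The vinyl member and the acetyl member share their alkyne and the core of their ylide. The alkyne is a terminal one: C9 carries a hydrogen and C1 carries an ethyl group. In the ylide, the nitrogen N2 carries a methyl group and a formal positive charge; it is double-bonded to C6 and single-bonded to C3, a methylene end with a formal negative charge. Two bonds form in each reaction, C6-C9 and C3-C1, and none breaks. The C9-C1 triple bond drops to a double bond, and the double bond between C6 and N2 is drawn single in each product. One group is changed, and it stands on C6, an atom that gains a bond: the vinyl member has a vinyl group there, and the acetyl member has an acetyl group, joined through its carbonyl carbon C8. Each product is a five-membered ring made of N2, C3, C1, C9 and C6. The ring keeps the methyl group on N2, has its one double bond between C1 and C9 with the ethyl group on C1, and holds the changed group on C6, now a ring carbon with one hydrogen.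

All barriers here are electronic energies in the gas phase; a gap is called only where it is larger than 1.0 kcal/mol; both members' barriers are counted from the separated molecules; both levels are asked on one set of geometries, optimised at B3LYP-D3(BJ)/def2-SVP.

The vinyl member comes to a barrier of 3.5 kcal/mol at M06-2X/def2-TZVP, the acetyl member to one of 8.0 kcal/mol; between the two lies a gap of 4.5 kcal/mol, the vinyl member being the lower.

For the vinyl member the barrier at ωB97M-V/def2-TZVP is 2.8 kcal/mol, for the acetyl member it is 7.5 kcal/mol; the gap is 4.7 kcal/mol, and the lower barrier is the vinyl member's.

Between M06-2X/def2-TZVP and ωB97M-V/def2-TZVP the two barriers move by -0.7 kcal/mol (the vinyl member) and -0.5 kcal/mol (the acetyl member); the gap between the two, counted as the acetyl member's barrier less the vinyl member's, changes from +4.5 kcal/mol to +4.7 kcal/mol, by 0.2 kcal/mol.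

Taking the counted pairs of the class together, 77 pairs of 77 reactions, the same change of level moves a barrier by 0.6 kcal/mol in the median and a pair's gap by 0.2 kcal/mol, sizes without sign; eight of ten gaps move by 0.3 kcal/mol or less; the order that is called at M06-2X/def2-TZVP, in 51 pairs, stands at ωB97M-V/def2-TZVP in 45, is turned round in none and is too close to call in 6; the count holds this pair too.

As for a further pair of this class, carry the gap over from M06-2X/def2-TZVP to ωB97M-V/def2-TZVP unchanged and allow 0.3 kcal/mol, which covers eight cases of ten; a barrier by itself moves by 0.6 kcal/mol in the median, at least twice as far as a gap (0.2 kcal/mol); how true either level is lies outside these numbers.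

With 0.2 kcal/mol, the move of this pair's gap lies within the 0.3 kcal/mol that eight of ten keep; the order of the two holds, with the vinyl member the lower at M06-2X/def2-TZVP as at ωB97M-V/def2-TZVP.

How often such an estimate holds was counted on some computed cases of the class; for further cases it may hold less often.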